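A: In `C[N+:6](C)([O-:9])[CH2:7][CH:2](CC#N)CC#N>>C[N:6](C)[OH:9].N#CC[C:2](CC#N)=[CH2:7]`, N6 carries a formal positive charge, two methyl groups, O9 with a formal negative charge, and the methylene carbon C7. Beside C7 stands C2, which bears H2 and two cyanomethyl groups.

B: Which bonds change as drawn?

A: H2-O9 forms, H2-C2 breaks and C7-N6 breaks. C2-C7 rises to a double bond.

B: And what do we call the step?

A: The step drawn here, read from left to right, is a Cope elimination.

B: Then the open matters are numerical. How high is the barrier at the saddle point of this step? How does that number move with the kind of energy, and how does it move with the level?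

A: We need a convention for a start. Unless something else is named, barriers are counted from the reactant at its lowest located minimum and given in electronic energy, in the gas phase, at ωB97M-V/def2-TZVP//B3LYP-D3(BJ)/def2-SVP. On that count the calculation finds a 25.3 kcal/mol barrier at ωB97M-V/def2-TZVP//B3LYP-D3(BJ)/def2-SVP in the gas phase, in electronic energy, above the reactant at its lowest located minimum.

B: Where does zero-point energy place it?

A: With zero-point energy the step has a 20.7 kcal/mol barrier at ωB97M-V/def2-TZVP//B3LYP-D3(BJ)/def2-SVP in the gas phase, in electronic energy with zero-point energy, above the reactant at its lowest located minimum.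

B: And on the geometry's own level?

A: There, the barrier, counted from the reactant at its lowest located minimum, falls by 4.6 kcal/mol when electronic energy with zero-point energy takes the place of electronic energy at B3LYP-D3(BJ)/def2-SVP in the gas phase.

B: What does enthalpy give?

A: In enthalpy the step has a 21.0 kcal/mol barrier at ωB97M-V/def2-TZVP//B3LYP-D3(BJ)/def2-SVP in the gas phase, in enthalpy, above the reactant at its lowest located minimum. On the geometry's own level, the barrier, counted from the reactant at its lowest located minimum, falls by 4.3 kcal/mol when enthalpy takes the place of electronic energy at B3LYP-D3(BJ)/def2-SVP in the gas phase.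

B: And free energy?

A: The step comes to a 20.3 kcal/mol barrier at ωB97M-V/def2-TZVP//B3LYP-D3(BJ)/def2-SVP in the gas phase, in free energy (harmonic, 1 atm), above the reactant at its lowest located minimum. On the geometry's own level, the barrier, counted from the reactant at its lowest located minimum, falls by 5.0 kcal/mol when free energy (harmonic, 1 atm) takes the place of electronic energy at B3LYP-D3(BJ)/def2-SVP in the gas phase.

B: What changes when the low modes are treated differently?

A: The treatment after Grimme places each vibration's entropy between that of a harmonic oscillator and that of a free rotor, closer to the rotor the softer the vibration, while zero-point energy and enthalpy stay harmonic. With it the step has a 20.3 kcal/mol barrier at ωB97M-V/def2-TZVP//B3LYP-D3(BJ)/def2-SVP in the gas phase, in free energy (low modes after Grimme, 1 atm), above the reactant at its lowest located minimum.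

B: And with the other standard state?

A: The harmonic treatment brings a 20.3 kcal/mol barrier at ωB97M-V/def2-TZVP//B3LYP-D3(BJ)/def2-SVP in the gas phase, in free energy (harmonic, 1 M), above the reactant at its lowest located minimum. The treatment after Grimme brings a 20.3 kcal/mol barrier at ωB97M-V/def2-TZVP//B3LYP-D3(BJ)/def2-SVP in the gas phase, in free energy (low modes after Grimme, 1 M), above the reactant at its lowest located minimum.

B: Keep the geometries and change the method: what does each method give?

A: One set of structures, the saddle point and the minima on both sides as optimised at B3LYP-D3(BJ)/def2-SVP, gives a barrier in electronic energy above the reactant at its lowest located minimum in the gas phase of 18.7 kcal/mol at B3LYP-D3(BJ)/def2-SVP, 20.9 kcal/mol at B3LYP-D3(BJ)/def2-TZVP, 21.2 kcal/mol at PBE0-D3(BJ)/def2-TZVP, 24.3 kcal/mol at ωB97X-D/def2-TZVP and 25.3 kcal/mol at ωB97M-V/def2-TZVP.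

B: Set each against the geometry's own level.

A: With B3LYP-D3(BJ)/def2-SVP as the reference, B3LYP-D3(BJ)/def2-TZVP//B3LYP-D3(BJ)/def2-SVP gives a barrier, counted from the reactant at its lowest located minimum, that is 2.2 kcal/mol higher, in electronic energy in the gas phase. With B3LYP-D3(BJ)/def2-SVP as the reference, PBE0-D3(BJ)/def2-TZVP//B3LYP-D3(BJ)/def2-SVP gives a barrier, counted from the reactant at its lowest located minimum, that is 2.5 kcal/mol higher, in electronic energy in the gas phase. With B3LYP-D3(BJ)/def2-SVP as the reference, ωB97X-D/def2-TZVP//B3LYP-D3(BJ)/def2-SVP gives a barrier, counted from the reactant at its lowest located minimum, that is 5.6 kcal/mol higher, in electronic energy in the gas phase.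

B: Where does the step lead?

A: The path has a reaction energy of 1.2 kcal/mol at B3LYP-D3(BJ)/def2-SVP in the gas phase, in electronic energy, between the minima at the two ends of the path. It also has a reaction energy of 3.8 kcal/mol at ωB97M-V/def2-TZVP//B3LYP-D3(BJ)/def2-SVP in the gas phase, in electronic energy, between the minima at the two ends of the path.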